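We begin with the drawing: `[BH3-:6][NH3+:8].COC[C:7](c1ccc(Br)cc1)=[O:5]>>[BH2:6][NH2:8].COC[C@H:7](c1ccc(Br)cc1)[OH:5]`. On the left, C7 carries the carbonyl oxygen O5, a bromophenyl ring and a methylene group that bears a methoxy group. Next to it stands a boron-nitrogen pair: B6 holds H6, N8 holds H8, and the formal charges are minus on boron and plus on nitrogen. As drawn, from left to right, this step is a transfer of two hydrogens from an amine borane to a carbonyl group. Partner A is `[BH3-:6][NH3+:8]`, which bears H8, H6, B6 and N8, and partner B is `COC[C:7](=[O:5])c1ccc(Br)cc1`, which bears O5 and C7.

Reading the right side against the left, H8-O5 and H6-C7 form, H8-N8 and B6-H6 break, and C7-O5 drops to a single bond. Each hydrogen thus leaves one atom of the pair for one atom of the carbonyl group. Do all these changes belong to a single stage of the path, or does an intermediate lie between the two sides? The path has a single stage.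

How long are the four bonds at the saddle point? The optimised structure there has H8-O5 at 1.33 Å and H6-C7 at 1.40 Å and H8-N8 at 1.17 Å and B6-H6 at 1.37 Å at the transition state. Looking back along the path, we find H8-N8 measuring 1.04 Å at the reactant end of the path and B6-H6 measuring 1.23 Å.

By bond order is meant the Wiberg bond order in the IAO basis, by charge the IAO charge, at B3LYP-D3(BJ)/def2-SVP. How far has each bond come? For the bonds at H8, H8-O5 has made 32% of its change in bond order at the transition state, and H8-N8 has made 31% of its change in bond order. At the transition state, H8-O5 and H8-N8 are about equally far along, and along the path H8-O5 and H8-N8 change together. For the bonds at H6, B6-H6 has made 47% of its change in bond order at the transition state, and H6-C7 has made 44% of its change in bond order. On average the four forming and breaking bonds stand at 39% of their change in bond order, and the transition state is early.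

Which partner gives up electrons? Partner A has given up 0.26 e of charge at the transition state, and partner B has taken up 0.26 e of charge at the transition state. On O5 we read a charge of -0.43 e on O5 at the reactant end of the path and a charge of -0.55 e on O5 at the transition state. And the frontier orbitals of the two partners? The gap from the HOMO of partner B to the LUMO of partner A at B3LYP-D3(BJ)/def2-SVP, 7.0 eV, is larger than the gap from the HOMO of partner A to the LUMO of partner B at B3LYP-D3(BJ)/def2-SVP, 5.3 eV.

What does it cost to bend each partner into shape, and how high is the climb? Barriers are counted from the separated molecules; unless something else is named they are given in free energy (harmonic, 1 atm), in the gas phase, at ωB97M-V/def2-TZVP//B3LYP-D3(BJ)/def2-SVP. The electronic distortion energy of partner A at B3LYP-D3(BJ)/def2-SVP in the gas phase, 22.4 kcal/mol, is larger than that of partner B, 15.2 kcal/mol. Against that cost stands an electronic interaction energy of -36.0 kcal/mol between the two distorted partners at the transition state at B3LYP-D3(BJ)/def2-SVP in the gas phase. For the whole step the calculation gives a barrier of 16.2 kcal/mol in free energy (harmonic, 1 atm) above the separated molecules at ωB97M-V/def2-TZVP//B3LYP-D3(BJ)/def2-SVP in the gas phase. And where does the step end? It closes with a reaction energy of -21.8 kcal/mol in free energy (harmonic, 1 atm) between the separate, relaxed molecules of the two sides at ωB97M-V/def2-TZVP//B3LYP-D3(BJ)/def2-SVP in the gas phase.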